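The structures of `CN(C)[C:3]([O:6][C@@H:4](C(=O)C(F)(F)F)[CH:5]=[CH2:8])=[CH2:1]>>CN(C)[C:3](=[O:6])[CH2:1][CH2:8]/[CH:5]=[CH:4]/C(=O)C(F)(F)F` put a dimethylamino group on C3, with the methylene end C1 double-bonded to that carbon. O6 links C3 to C4, and C4 bears a trifluoroacetyl group as well as C5, which is double-bonded to the methylene end C8. On the product side C3 is the carbon of a dimethylamide group, and C4 still carries the trifluoroacetyl group. C1-C8 forms and O6-C4 breaks. C3-O6 rises to a double bond and C4-C5 rises to a double bond, while C1-C3 drops to a single bond and C5-C8 drops to a single bond.

The step drawn here, read from left to right, is a Claisen-type [3,3]-sigmatropic rearrangement of an allyl vinyl or allyl aryl ether, sulfide or amine.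

The forecaster reasoned that the dimethylamino group would make C1 nucleophilic and would stabilise positive character at C3. It thought that the trifluoroacetyl group would stabilise negative character at C4 and would destabilise any cationic allyl fragment from premature cleavage. The forecaster concluded that C1-C8 should change ahead of O6-C4 along the path. It expected a strongly exothermic step, since a stable tertiary amide would form and the new alkene would come into conjugation with the ketone. That exothermicity should pull the transition state toward the reactant side, so the forecaster judged it to be early. The forecaster expected the substitution at C3 and C4 to bring the barrier below that of the unsubstituted parent. It expected a single saddle point and one smooth descent, because amide formation and alkene conjugation should drive the cleavage once the new bond existed.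

In the calculation the reacting atoms at the transition state form a ring of six atoms, arranged roughly as in the chair form of cyclohexane. As a convention, unless something else is named, an energy here is an electronic energy at B3LYP-D3(BJ)/def2-SVP in the gas phase and a barrier is counted from the minimum at the reactant end of the path. By bond order is meant the Wiberg bond order in the IAO basis.

Where does the transition state lie? The transition state lies at 33% of the stretch of the path in which the bonds change. At this saddle point attention goes to C1-C8 and O6-C4, and at 33% of the stretch of the path in which the bonds change, the electronic energy at B3LYP-D3(BJ)/def2-SVP in the gas phase is 14.6 kcal/mol above the minimum at the reactant end of the path, with C1-C8 at 2.58 Å (bond order 0.22), O6-C4 at 1.85 Å (0.48). The blind forecast that the transition state would be early holds: judged by how far the bond changes have come at the transition state, 35% on average (under 40% early, over 60% late), the transition state is early; the per cent of the stretch says where it lies on the way, which is another measure.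

The climb to this saddle point comes out as a barrier of 21.6 kcal/mol at ωB97M-V/def2-TZVP//B3LYP-D3(BJ)/def2-SVP in the gas phase, in electronic energy, above the minimum at the reactant end of the path. Beside it stands a barrier of 14.6 kcal/mol at B3LYP-D3(BJ)/def2-SVP in the gas phase, in electronic energy, above the minimum at the reactant end of the path. The blind forecast of 19.0 kcal/mol for the barrier in electronic energy above the minimum at the reactant end of the path at B3LYP-D3(BJ)/def2-SVP in the gas phase proved 4.4 kcal/mol too high.

Do C1-C8 and O6-C4 change together or one after the other? The blind forecast that C1-C8 would change before O6-C4 along the path does not hold: along the path C1-C8 lags behind O6-C4. O6-C4 is half changed at 35% of the stretch of the path in which the bonds change, and C1-C8 is half changed at 56% of that stretch. Regarding the course of the path as a whole, the blind forecast that the path would run in one stage holds: the path runs in one stage.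

Turning again to C1-C8 and O6-C4, at 96% of the stretch of the path in which the bonds change, the electronic energy at B3LYP-D3(BJ)/def2-SVP in the gas phase is 22.8 kcal/mol below the minimum at the reactant end of the path, with C1-C8 at 1.76 Å (bond order 0.88), O6-C4 at 2.39 Å (0.03).

At 96% of that stretch the path is not yet at its end: the energy there lies 17.8 kcal/mol above the minimum at the product end of the path. The calculation gives a -40.6 kcal/mol reaction energy at B3LYP-D3(BJ)/def2-SVP in the gas phase, in electronic energy, between the minima at the two ends of the path.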